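`C=[CH:9][C@@H:1](C)[C:8](N)=[O:7]`

Two bonds carry this rearrangement: C9-O7 forms and C1-C9 breaks. The starting material is `C=[CH:9][C@@H:1](C)[C:8](N)=[O:7]`, a primary amide whose carbonyl carbon C8 is joined to C1, a carbon that bears a methyl group and a vinyl group. C9 is the inner carbon of that vinyl group. In the product, `C=[CH:9][O:7]/[C:8](N)=[CH:1]/C`, the vinyl group sits on the oxygen O7. Alongside the transfer, C1-C8 rises to a double bond. The carbonyl bond C8-O7 drops to a single bond. The amino group stays on C8 throughout, and the methyl group stays on C1.

The vinyl carbon therefore leaves one end of the chain made of C1, C8 and O7 and arrives at the other end. At the saddle point the reacting atoms C9, C1, C8 and O7 form a ring of four atoms. The structures of the saddle point and of the minima on both sides of it were optimised at B3LYP-D3(BJ)/def2-SVP in the gas phase. The other levels were then applied as single points on those structures.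

A chemist who reads a barrier in a paper reads it at some named level. How high is the barrier for this vinyl transfer? How does the value differ when the level is exchanged while the structures are kept? What does the step cost or give back from one end of the path to the other? To fix the convention, energies are given in electronic energy at B3LYP-D3(BJ)/def2-SVP in the gas phase, unless something else is named, and a barrier is counted from the minimum at the reactant end of the path.

The shifts come before the barriers themselves, beginning with the level that shares its basis set with the geometry's own. In the calculation, going from B3LYP-D3(BJ)/def2-SVP to B3LYP/def2-SVP//B3LYP-D3(BJ)/def2-SVP, in electronic energy in the gas phase, moves the barrier, counted from the minimum at the reactant end of the path, by 0.7 kcal/mol, which counts as about the same. For the next level in the series, going from B3LYP-D3(BJ)/def2-SVP to M06-2X/def2-TZVP//B3LYP-D3(BJ)/def2-SVP, in electronic energy in the gas phase, raises the barrier, counted from the minimum at the reactant end of the path, by 2.6 kcal/mol. For the remaining level, going from B3LYP-D3(BJ)/def2-SVP to ωB97M-V/def2-TZVP//B3LYP-D3(BJ)/def2-SVP, in electronic energy in the gas phase, raises the barrier, counted from the minimum at the reactant end of the path, by 1.7 kcal/mol.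

Now the barriers behind those shifts, in the same order of levels: keeping the structures of the saddle point and of the minima on both sides as B3LYP-D3(BJ)/def2-SVP gave them, the barrier in electronic energy above the minimum at the reactant end of the path in the gas phase is 86.5 kcal/mol at B3LYP-D3(BJ)/def2-SVP, 85.8 kcal/mol at B3LYP/def2-SVP, 89.1 kcal/mol at M06-2X/def2-TZVP and 88.2 kcal/mol at ωB97M-V/def2-TZVP.

The reaction energies are a separate matter, since they compare the amide with the vinyl ether product. The geometry's own level gives a reaction energy in electronic energy between the minima at the two ends of the path at B3LYP-D3(BJ)/def2-SVP in the gas phase that comes to 30.9 kcal/mol. The single points at the second level yield a reaction energy in electronic energy between the minima at the two ends of the path at B3LYP/def2-SVP//B3LYP-D3(BJ)/def2-SVP in the gas phase that comes to 30.1 kcal/mol. Then comes a reaction energy in electronic energy between the minima at the two ends of the path at M06-2X/def2-TZVP//B3LYP-D3(BJ)/def2-SVP in the gas phase that comes to 29.5 kcal/mol. The series closes with a reaction energy in electronic energy between the minima at the two ends of the path at ωB97M-V/def2-TZVP//B3LYP-D3(BJ)/def2-SVP in the gas phase that comes to 32.0 kcal/mol.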